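`C(c1ccccc1)[C@]1(CCN1C(=O)OCc1ccccc1)C(N[C@@H:4]([CH3:7])[C:3](=[O:5])[N:2]([CH3:6])[CH3:1])=O`

On both sides of the step, the azetidine ring keeps its benzyl group and its benzyloxycarbonyl group, the secondary amide link stays in place, and C4 keeps its methyl C7: `C(c1ccccc1)[C@]1(CCN1C(=O)OCc1ccccc1)C(N[C@@H:4]([CH3:7])[C:3](=[O:5])[N:2]([CH3:6])[CH3:1])=O`. The moving part is C3-N2, which joins the carbonyl carbon C3 to the nitrogen carrying the methyls C1 and C6. No bond forms or breaks: this is a turn about the carbon-nitrogen bond of a tertiary amide. Atom C3 also holds O5 and C4, and these define the carbonyl plane against which the methyls are followed. The energies and geometries were produced by OrbMol v2, which is a neural network potential.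

The forecaster began with the bond between C3 and N2, which it took as partly double, and traced the barrier mainly to the loss of donation from the lone pair of N2 into the carbonyl once the plane of the methyls turned perpendicular. A plain dimethyl amide in the gas phase served as its reference, and it then looked for reasons to go below that figure. The branched carbon C4, bearing a methyl and an amide nitrogen, seemed to crowd the methyl lying opposite O5 in the ground state, and twisting was judged to relieve that strain. At the saddle point N2 was pictured as turning pyramidal, with its freed lone pair able to accept a weak hydrogen bond from the neighbouring amide hydrogen, though a hydrogen bond to O5 at the start was thought to offset part of that gain. Since C1 and C6 are identical, the end was taken as the start with labels exchanged, and the forecaster judged both equal in energy, apart from a small residual from distant flexible groups. Finally it reasoned that the axis, stripped of its double-bond character, would stretch appreciably at the saddle point.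

The potential mimics ωB97M-V/def2-TZVPD. At the start C6 stands on the side of O5, and at the end C1 does. Barriers start from the starting form, as gas-phase electronic energy. The step climbs a barrier of 12.5 kcal/mol and has a barrier of 14.7 kcal/mol for the way back. The path began from a single initial conformer. The end lies 2.2 kcal/mol below the start. On the barrier the forecaster named 14.5 kcal/mol, which is 2.0 kcal/mol too high. The guess for the end minus the start, 0.0 kcal/mol, came out 2.2 kcal/mol too high.

The geometry follows, beginning with the axis. C3-N2 runs from 1.36 Å at the start to 1.44 Å at the saddle point and to 1.36 Å at the end. The guess of 1.44 Å for the axis at the transition state met the computed value. The angle sum at N2 reads about 330° in the transition structure, against 358° at the start and 360° at the end. The torsion O5-C3-N2-C1 goes from about 165° through 67° in the transition state to about 5°. At the transition state the torsion angle O5-C3-N2-C6 comes to -56°; it is about 0° at the start and about 180° at the end. At the transition state both groups on N2 lean toward O5, one on each face of the carbonyl plane. Just one of the two paths over the top was computed.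

The carbonyl and its carbon neighbour come next. C3-O5 goes from 1.22 Å through 1.20 Å in the transition state to 1.22 Å. C3-C4 is 1.53 Å at the start, 1.52 Å at the saddle point and 1.53 Å at the end. C4-C3 turns as well on the way. At the start the dihedral angle C7-C4-C3-O5 is about -105°, at the saddle point -107°, at the end about 10°.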